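Start with what sits around the reacting atoms. The diazo compound `CC(=O)[CH:9]=[N+:8]=[N-:2]` carries an acetyl group on C9, the carbon that is also hydrogen-bearing and doubly bonded to N8; N8 has the formal positive charge and the end nitrogen N2 the formal negative one. The alkene `COC[CH:1]=[CH2:5]` has a methoxymethyl group on C1, while C5 is a plain methylene end. The product `COC[C@@H:1]1[C@H:9](C(C)=O)[N:8]=[N:2][CH2:5]1` is a five-membered ring holding three carbons and two nitrogens, and in it the acetyl-bearing carbon is joined to the carbon that carries the methoxymethyl group.

Reading the two sides against each other gives the bond changes. C9-C1 forms and N2-C5 forms. C9-N8 drops to a single bond, and C1-C5 drops to a single bond as well. The nitrogen pair ends up as the double bond of the ring. In the transition state the reacting atoms form a ring of five atoms, and the acetyl carbonyl group is s-trans to the C9-N8 bond.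

That leaves several things open which the drawings do not tell. How high is the climb? Where on the way from reactants to product does the top lie? And do the carbon-carbon bond and the carbon-nitrogen bond close as a pair, or one after the other?

Two conventions are needed for the walk along the path. For the energies, what follows is electronic energy at B3LYP-D3(BJ)/def2-SVP in the gas phase wherever nothing else is named, with each barrier counted from the complex of the two partners. For the bonds, by bond order is meant the Wiberg bond order in the IAO basis.

The place to look at to begin with is the top of the profile, and there the two gaps that must close, from the acetyl-bearing carbon to the substituted alkene carbon and from the end nitrogen to the methylene end. In the calculation, at 43% of the stretch of the path in which the bonds change the electronic energy at B3LYP-D3(BJ)/def2-SVP in the gas phase is 20.8 kcal/mol above the complex of the two partners, with C9-C1 at 2.26 Å (bond order 0.35), N2-C5 at 2.16 Å (0.37). The optimised saddle point stands for a barrier in electronic energy above the complex of the two partners at B3LYP-D3(BJ)/def2-SVP in the gas phase that comes to 20.8 kcal/mol. A single-point energy on the same geometry yields a barrier in electronic energy above the complex of the two partners at ωB97M-V/def2-TZVP//B3LYP-D3(BJ)/def2-SVP in the gas phase that comes to 23.7 kcal/mol.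

Beyond the top, the thing to watch is the same pair of contacts on the product side, read against the energy at that place. On that side of the profile, at 77% of the stretch of the path in which the bonds change the electronic energy at B3LYP-D3(BJ)/def2-SVP in the gas phase is 4.3 kcal/mol above the complex of the two partners, with C9-C1 at 1.87 Å (bond order 0.78), N2-C5 at 1.82 Å (0.79).

There remains the question of sequence for the two ring-closing bonds, taken over the whole stretch and not at one place only. The computed bond orders settle it: along the path C9-C1 and N2-C5 change together.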